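The aldehyde `[O:8]=[CH:7]C(F)F` carries a difluoromethyl group on its carbonyl carbon C7, and C7 and O8 are its reacting atoms. The plain diene `[CH2:4]=[CH:1][CH:9]=[CH2:2]` has hydrogen on its end carbon C2, and the reaction as drawn is `[CH2:4]=[CH:1][CH:9]=[CH2:2].FC(F)[CH:7]=[O:8]>>FC(F)[C@@H:7]1[CH2:4][CH:1]=[CH:9][CH2:2][O:8]1`. C4-C7 and C2-O8 form, and a ring of six atoms closes. C1-C9 rises to a double bond, while C4-C1, C9-C2 and C7-O8 each drop to a single bond. In the second member, the diene `[CH2:4]=[CH:1]/[CH:9]=[CH:2]/Sc1ccccc1`, a phenylthio group replaces that hydrogen on C2, an atom that gains a bond.

What should a sulfur group on C2 do to the barrier? The forecaster reasoned that the aldehyde would want an electron-rich diene. It reasoned that the sulfur lone pair would feed into the diene and raise its occupied frontier orbital. The forecaster expected the group to stabilise the positive charge building at C2. The forecaster expected the size of the group near the forming bond to erode part of that gain. The forecaster judged that this erosion would stop short of cancelling it. The forecaster concluded that the phenylthio member would have the lower barrier; it guessed a size for the gap as well.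

Energies are given in electronic energy at ωB97M-V/def2-TZVP//B3LYP-D3(BJ)/def2-SVP in the gas phase and a barrier is counted from the separated molecules, unless something else is named. The blind forecast that the phenylthio member would have the lower barrier holds: the barrier in electronic energy above the separated molecules at ωB97M-V/def2-TZVP//B3LYP-D3(BJ)/def2-SVP in the gas phase for the phenylthio member, 13.2 kcal/mol, is lower than that for the hydrogen member, 19.5 kcal/mol. On the size of the gap, the blind forecast of 3.0 kcal/mol for the gap by which the phenylthio member would lie below the other, both barriers taken in electronic energy above the separated molecules at ωB97M-V/def2-TZVP//B3LYP-D3(BJ)/def2-SVP in the gas phase, came out 3.3 kcal/mol too small. From one member to the other, the barrier in electronic energy above the separated molecules at ωB97M-V/def2-TZVP//B3LYP-D3(BJ)/def2-SVP in the gas phase of the phenylthio member lies 6.3 kcal/mol below that of the hydrogen member. Next to these stands a second pair: the barrier in electronic energy above the separated molecules at B3LYP-D3(BJ)/def2-SVP in the gas phase for the hydrogen member, 13.8 kcal/mol, is higher than that for the phenylthio member, 5.0 kcal/mol.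

What happens at the substituted carbon? The phenylthio group stands on C2, the carbon that meets the oxygen. The next bond to ask about is C2-O8. By bond order is meant the Wiberg bond order in the IAO basis, at B3LYP-D3(BJ)/def2-SVP. The share of its change in bond order that C2-O8 has made at the transition state of the phenylthio member, 19%, is smaller than that at the transition state of the hydrogen member, 32%.

What of the other forming bond? C4-C7 lies at the unsubstituted end of the diene. The two members are about the same in the mean share of their change in bond order that the two forming bonds have made and the share of its change in bond order that C4-C7 has made, all at the transition state. Inside one member the two forming bonds can also be held against each other: at the transition state of the phenylthio member, C4-C7 is further along than C2-O8.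

How evenly do the forming bonds change? The synchronicity at the transition state of the hydrogen member, 0.82, is larger than that at the transition state of the phenylthio member, 0.55.

Where on the path do the saddle points lie? The transition state is early in both members.

Where does the step end? The reaction energy in electronic energy between the separate, relaxed molecules of the two sides at ωB97M-V/def2-TZVP//B3LYP-D3(BJ)/def2-SVP in the gas phase for the hydrogen member, -33.9 kcal/mol, and that for the phenylthio member, -33.2 kcal/mol, are about the same.

Does the progress of C2-O8 go along with the barrier here?

In this pair the lower barrier in electronic energy above the separated molecules at ωB97M-V/def2-TZVP//B3LYP-D3(BJ)/def2-SVP in the gas phase goes with the smaller share of its change in bond order that C2-O8 has made at the transition state.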